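`CC(C)(C)/[N:9]=[C:7](\C)[N-:1][N+:8]#[C:5]C`

Notes to self, straight off the drawing: C5 carries a methyl group, N9 a tert-butyl group, and C7, the carbon next to N9, a second methyl group. The step as drawn: `CC(C)(C)/[N:9]=[C:7](\C)[N-:1][N+:8]#[C:5]C>>CC(C)(C)[n:9]1[c:5](C)[n:8][n:1][c:7]1C`. As drawn, from left to right, this step is a ring closure of an N-imidoyl nitrile imine to a 4H-1,2,4-triazole.

On the left stands the reactant, an open chain with formal charges on two neighbouring atoms: N8 is positive and N1 is negative. C5, N8 and N1 make up the nitrile imine unit, and C7 and N9 make up the imidoyl part. On the right stands the product, a neutral five-membered ring of two carbons and three nitrogens. One bond is new: C5-N9, between the carbon end of the nitrile imine unit and the imidoyl nitrogen, and it closes the ring. No bond is gone as drawn. C5-N8 is triple on the left and double on the right. N1-C7, single on the left, rises to a double bond. C7-N9, double on the left, drops to a single bond. In the product, N9 is bonded to C5, C7 and the tert-butyl group, and N1 and N8 are neighbours in the ring, carrying ring bonds alone.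

The comparison is of electronic energies in the gas phase; one set of geometries, optimised at B3LYP-D3(BJ)/def2-SVP, serves both levels; a reaction energy is the difference between the reactant and the product, each at its lowest located minimum. This step's reaction energy reads -56.9 kcal/mol at M06-2X/def2-TZVP and -60.2 kcal/mol at ωB97M-V/def2-TZVP, a shift of -3.3 kcal/mol. In this class, with 33 steps counted, the median shift is -3.8 kcal/mol, with eight of ten between -4.3 kcal/mol and -3.4 kcal/mol; among those counted, this step lies over that span. For a further step in this class, take 3.8 kcal/mol off its reaction energy at M06-2X/def2-TZVP to estimate the one at ωB97M-V/def2-TZVP; 0.5 kcal/mol is the margin, as far as that span reaches from the median; that margin is on the change of level alone. Applied to this step, the rule turns -56.9 kcal/mol into -60.7 kcal/mol (less 3.8 kcal/mol); the value computed at ωB97M-V/def2-TZVP is -60.2 kcal/mol; the two values lie 0.5 kcal/mol apart, inside the margin; a step beyond the span's end nearer the median can still lie inside the margin, which is the span's longer side.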